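`Brc1ccc([CH2:9][OH:7])cc1.C[N:1]=[CH2:3]`

Two bonds have to be made, H9-C3 and H7-N1, and two have to be broken, H9-C9 and O7-H7, in the reaction as drawn: `Brc1ccc([CH2:9][OH:7])cc1.C[N:1]=[CH2:3]>>Brc1ccc([CH:9]=[O:7])cc1.C[NH:1][CH3:3]`. As drawn, from left to right, this step is an uncatalysed transfer of two hydrogens from an alcohol to an imine. On the left stands a benzyl alcohol with a bromine on its benzene ring, para to the carbon C9 that carries the alcohol group. Beside it stands a small imine whose nitrogen N1 bears a methyl group and whose carbon C3 is a methylene end. On the right stand the matching aldehyde and dimethylamine. H7 passes from O7 to N1. H9 passes from C9 to C3, which turns the methylene end into a methyl group. C9-O7 rises to a double bond, the carbonyl of the aldehyde. C3-N1 drops to a single bond. In the alcohol, O7 is bonded to C9 and H7, and C9 carries the ring, H9 and a further hydrogen. In the imine, C3 carries two hydrogens of its own, and N1 is bonded to C3 and the methyl carbon.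

The two levels differ in how the energy is computed, not in the structures: the geometries are those of B3LYP-D3(BJ)/def2-SVP; the comparison is of electronic energies in the gas phase; a reaction energy is the difference between the separate, relaxed molecules of the two sides. For this step the calculation gives a reaction energy of -9.0 kcal/mol at M06-2X/def2-TZVP and of -10.0 kcal/mol at ωB97M-V/def2-TZVP, a shift of -1.0 kcal/mol. Over 168 counted steps of this class, the same change of level shifts the reaction energy by -1.2 kcal/mol in the median, by -1.6 kcal/mol to -0.9 kcal/mol in eight of ten; this step, one of those counted, lies inside that span. As to a further step of the class, the estimate of the reaction energy at ωB97M-V/def2-TZVP is the value at M06-2X/def2-TZVP less 1.2 kcal/mol, with a margin of 0.4 kcal/mol (how far that span reaches from its median); it is the shift's spread that the margin measures: how near either level comes to the true value is another matter. Applied to this step, the rule turns -9.0 kcal/mol into -10.2 kcal/mol (less 1.2 kcal/mol); at ωB97M-V/def2-TZVP the calculation gives -10.0 kcal/mol; the two values lie 0.2 kcal/mol apart, inside the margin.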